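`O=[N+]([O-])/[CH:8]=[CH:7]/[CH:5]=[CH2:1].CN1C(=O)[CH:2]=[CH:3]C1=O`

Student: When somebody quotes the barrier of this cycloaddition, which number do they mean?

Tutor: Start with the ring of six atoms in which the bonds change: C1, C5, C7 and C8 of the nitro-substituted diene `[CH2:1]=[CH:5]/[CH:7]=[CH:8]/[N+](=O)[O-]`, and C2 and C3 of the imide `CN1C(=O)[CH:2]=[CH:3]C1=O`. Two bonds form, C1-C2 and C8-C3. C1-C5 drops to a single bond, C7-C8 drops to a single bond, C2-C3 drops to a single bond, and C5-C7 rises to a double bond. The product is `CN1C(=O)[C@@H]2[C@@H](CC=C[C@@H]2[N+](=O)[O-])C1=O`, reached through an endo transition state. That is one saddle point. How high does it stand, and how does the answer depend on what we count as energy and on the method that supplies it?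

A convention comes before any number: unless something else is named, an energy here is an electronic energy at ωB97M-V/def2-TZVP on geometries from B3LYP-D3(BJ)/def2-SVP in the gas phase, and a barrier is counted from the separated molecules. In that convention the calculation finds a barrier in electronic energy above the separated molecules at ωB97M-V/def2-TZVP//B3LYP-D3(BJ)/def2-SVP in the gas phase that comes to 13.7 kcal/mol.

Now change the kind of energy, one step at a time. With the vibrations at rest included, going from electronic energy to electronic energy with zero-point energy at B3LYP-D3(BJ)/def2-SVP in the gas phase raises the barrier, counted from the separated molecules, by 1.6 kcal/mol. For the thermal step, going from electronic energy to enthalpy at B3LYP-D3(BJ)/def2-SVP in the gas phase moves the barrier, counted from the separated molecules, by 0.9 kcal/mol, which counts as about the same. The next kind is the free energy, where the same saddle point has a barrier in free energy (harmonic, 1 atm) above the separated molecules at ωB97M-V/def2-TZVP//B3LYP-D3(BJ)/def2-SVP in the gas phase that comes to 28.8 kcal/mol. What happens if the low modes are handled differently? Then we obtain a barrier in free energy (low modes after Grimme, 1 atm) above the separated molecules at ωB97M-V/def2-TZVP//B3LYP-D3(BJ)/def2-SVP in the gas phase that comes to 29.7 kcal/mol.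

There remains the standard state. The standard state of a free energy for dissolved species is an agreed reference concentration of one mole per litre for each species, in place of the reference pressure used for gases.

Before we apply it, look at the method. Student, you asked for one number, yet the geometries can be kept and the energy evaluated anew: with the saddle point and the minima on both sides kept as optimised at B3LYP-D3(BJ)/def2-SVP, the barrier in electronic energy above the separated molecules in the gas phase comes to 6.6 kcal/mol at B3LYP-D3(BJ)/def2-SVP, 11.0 kcal/mol at M06-2X/6-311+G(d,p), 9.4 kcal/mol at M06-2X/6-31G(d) and 13.7 kcal/mol at ωB97M-V/def2-TZVP. Against the geometry's own method, going from B3LYP-D3(BJ)/def2-SVP to M06-2X/6-311+G(d,p)//B3LYP-D3(BJ)/def2-SVP, in electronic energy in the gas phase, raises the barrier, counted from the separated molecules, by 4.4 kcal/mol. With the other basis, going from B3LYP-D3(BJ)/def2-SVP to M06-2X/6-31G(d)//B3LYP-D3(BJ)/def2-SVP, in electronic energy in the gas phase, raises the barrier, counted from the separated molecules, by 2.8 kcal/mol.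

Back to the standard state, with harmonic modes: the computed result is a barrier in free energy (harmonic, 1 M) above the separated molecules at ωB97M-V/def2-TZVP//B3LYP-D3(BJ)/def2-SVP in the gas phase that comes to 26.9 kcal/mol.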